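Which bonds change, and between which named atoms, in the reaction `C[CH2:8][OH:9].Fc1cc(F)cc([N:3]=[CH2:5])c1>>C[CH:8]=[O:9].Fc1cc(F)cc([NH:3][CH3:5])c1`?

As drawn, from left to right, this step is an uncatalysed transfer of two hydrogens from an alcohol to an imine.

In ethanol, C8 carries a methyl group, O9, H8 and one further hydrogen, and O9 carries H9. In the imine, N3 is double-bonded to C5 and also bears a phenyl ring with two fluorines, each meta to N3; C5 is a methylene end with two hydrogens. The atoms that give up hydrogen, C8 and O9, are bonded to each other, and the atoms that receive it, C5 and N3, are bonded to each other as well. H8 leaves C8 and passes to C5: C8-H8 breaks and the new bond H8-C5 forms. H9 leaves O9 and passes to N3: O9-H9 breaks and the new bond H9-N3 forms. C8-O9 rises to a double bond, and C5-N3 drops to a single bond. The alcohol becomes acetaldehyde, with one hydrogen on C8 and none on O9. The imine becomes an amine, with one hydrogen on N3, and C5, now with three hydrogens, is a methyl group on N3.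

The level is B3LYP-D3(BJ)/def2-SVP throughout, and the kind of energy is electronic; a barrier is counted from the separated molecules; every structure stays as optimised in the gas phase; a solvent model changes the energy alone. From the gas phase to a conductor-like polarizable continuum model of acetonitrile this step's barrier goes from 15.7 kcal/mol to 17.4 kcal/mol: a change of +1.7 kcal/mol. Taking the 167 counted steps of the class together, eight of ten shifts lie from +0.6 kcal/mol to +1.9 kcal/mol, around a median of +1.3 kcal/mol; this step, itself counted, lies within that span. For a further step that belongs to this class, add 1.3 kcal/mol to its barrier in the gas phase to estimate the one in the conductor-like model of acetonitrile; the margin that goes with the estimate is 0.7 kcal/mol, the span's greatest distance from the median; that margin is on the change of medium alone; the margin of this class is larger than half of its median shift (0.7 kcal/mol against 1.3 kcal/mol): in eight of ten counted steps the barrier shifts the same way, by +0.6 kcal/mol at one end and +1.9 kcal/mol at the other. On the present step 15.7 kcal/mol plus 1.3 kcal/mol comes out at 17.0 kcal/mol; the calculation in the conductor-like model of acetonitrile gives 17.4 kcal/mol; the gap, 0.4 kcal/mol, lies inside the margin; with nothing added the gap would be 1.7 kcal/mol. B3LYP-D3(BJ)/def2-SVP puts this step's gas-phase barrier too low: on the same geometries ωB97M-V/def2-TZVP gives 27.0 kcal/mol.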